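`C[O:4][C@H:8](C)[C@@H:1](C)[NH:7]N`

Which of the bonds C8-N7, C1-O4, C8-O4 and C1-N7 have to be made, and which broken, in `C[O:4][C@H:8](C)[C@@H:1](C)[NH:7]N>>C[O:4][C@@H:1](C)[C@H:8](C)[NH:7]N`? A carbon-nitrogen bond forms, a carbon-oxygen bond forms, a carbon-nitrogen bond breaks and a carbon-oxygen bond breaks: this pattern the step shares with the other members of its class, steps that start from one molecule, all from two public data sets, all recomputed at one level. The class takes in which changing bonds share an atom and leaves out all else in a structure; in size the members go up to 9 non-hydrogen atoms.

What is the molecule at the start? The reactant `C[O:4][C@H:8](C)[C@@H:1](C)[NH:7]N` is an open chain, neutral as drawn, with no formal charge on any atom. It is a hydrazine that also carries an ether oxygen. C8 and C1 are joined to each other, and both are stereocentres. C8 bears a methyl group, one hydrogen and O4, and O4 bears a methyl group of its own, which makes a methoxy group on C8. C1 bears a methyl group, one hydrogen and N7. N7 bears one hydrogen and an amino group.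

Which labelled atoms exchange partners? C8-O4 breaks and C8-N7 forms at one carbon. C1-N7 breaks and C1-O4 forms at the other. At the saddle point the reacting atoms C1, O4, C8 and N7 form a ring of four atoms.

What is new in the product? In `C[O:4][C@@H:1](C)[C@H:8](C)[NH:7]N`, an isomer of the reactant, C1 bears the methoxy group through O4, and C8 bears N7 with its amino group.

Measured from the minimum at the reactant end of the path, the two barriers share one level, B3LYP-D3(BJ)/def2-SVP in the gas phase, which also gave geometries and harmonic frequencies; in this class one molecule passes through the saddle point. At absolute zero the vibrations still hold energy, the zero-point energy; its change up to the saddle point corrects the electronic barrier. This step has an electronic barrier of 80.5 kcal/mol; with zero-point energy it stands at 76.1 kcal/mol: a correction of -4.4 kcal/mol. 104 steps counted for the class: a median correction of -4.0 kcal/mol, four in five between -4.6 kcal/mol and -2.8 kcal/mol; this step's correction lies inside that range. A margin of 1.2 kcal/mol around the electronic barrier less 4.0 kcal/mol took in at least four in five of these steps: keep it for a further step. Tried on this step: 80.5 kcal/mol with 4.0 kcal/mol taken off comes to 76.5 kcal/mol; the calculation gives 76.1 kcal/mol: 0.4 kcal/mol off, inside the margin.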